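I start where the forecaster started, with the drawing: `c1n(nnc1COc1cc[c:3]([cH:5][c:7]1OC)CC=C)Cc1cc(ccc1)Br.[CH3:8]>>c1ccc(Br)cc1Cn1nnc(c1)COC1[C:7]([C@H:5]([CH3:8])[C:3](CC=C)=CC=1)OC`.

The step is an attack of a small carbon radical on a carbon of a six-membered aromatic ring.

The forecaster reasoned that the ring would lose its aromatic character and that a new carbon-carbon sigma bond would pay for it. The forecaster judged the step exothermic overall. It pictured an early transition state. C5 should only begin to pyramidalise there.

I read the drawing myself now. C5 bears a hydrogen and is bonded to C3 and C7. C3 carries the allyl group. C7 carries the methoxy group. The bond C5-C8 forms.

Back to the forecaster. It pictured the unpaired electron spread over C3, C7 and the ring carbon para to C5. It reasoned that the two oxygen donors and the alkyl group would lower the barrier slightly. The forecaster thought the methyl radical would gain little from polar effects on this ring. It judged that attack from above the ring would largely avoid the neighbours of C5. The forecaster concluded that the net effect on the electronic barrier should be small. It reasoned that entropy would dominate the free energy barrier, since two separate species become one. It expected the soft modes of the transition state to offset part of that loss. An early transition state should also leave the forming C5-C8 bond long.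

I commit to that and turn to the calculation. Gas-phase free energy (298 K, 1 atm, low modes treated after Grimme) is meant, measured from the separate molecules. Energies and structures were produced by a neural network potential named OrbMol v2.

I take the two sides of the step. Between them I note a -2.1 kcal/mol reaction energy between the separate, relaxed molecules of the two sides.

Now the climb. The computation returns a 19.4 kcal/mol barrier. The blind forecast of 18.0 kcal/mol for the barrier came out 1.4 kcal/mol too low. The path started from one starting conformer.

Next I take the ring bonds at the attacked carbon. Here I have C7-C5 of length 1.38 Å at the start of the path, C7-C5 measuring 1.41 Å in the transition state and C7-C5 measuring 1.50 Å at the end of the path. Beside them stand C3-C5 measuring 1.40 Å at the path's start, C3-C5 measuring 1.42 Å in the transition structure and C3-C5 measuring 1.50 Å in the path's last minimum.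

One bond remains, the new one. The optimised structures show C5-C8 measuring 1.55 Å at the path's end. Then comes C5-C8 measuring 2.16 Å at the saddle. The forecast of 2.29 Å for C5-C8 proved 0.13 Å too long. The potential approximates ωB97M-V with def2-TZVPD. To agree with DFT on similar steps, the energy of the separated reactants was raised by four tenths of a kcal/mol.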